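Which groups sit on the ring atoms of `COC(OC)[C@@H:5]1[O:2][C:1](=O)[C:6]1(C)C`? The ring is four-membered: O2 joins C1 to C5, and C6 links C1 to C5 from the other side. C1 is a carbonyl carbon whose oxygen stands outside the ring, so C1 and O2 form the ester link of a lactone. C6 carries two methyl groups and has no hydrogen. C5 carries one hydrogen and a carbon with two methoxy groups, an acetal centre, and C5 is the one stereocentre of the molecule.

What does the step do to this ring? The reaction as drawn is `COC(OC)[C@@H:5]1[O:2][C:1](=O)[C:6]1(C)C>>COC(OC)[CH:5]=[O:2].C[C:6](C)=[C:1]=O`. Two bonds break, C6-C5 and O2-C1, and these two stand opposite each other in the ring. The other two ring bonds stay, and each gains a bond order: C6-C1 rises to a double bond, and C5-O2 rises to a double bond. The carbonyl oxygen stays on C1 throughout.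

Where do the atoms end up? One molecule gives two. The fragment with C5 and O2 is the aldehyde `COC([CH:5]=[O:2])OC`, and C5 keeps its hydrogen and the acetal carbon with both methoxy groups. The fragment with C6 and C1 is dimethylketene, `C[C:6](C)=[C:1]=O`, and C6 keeps its two methyl groups while C1 now stands between two double bonds. Neither product has a ring, and C5 is no longer a stereocentre. The methyl and methoxy groups keep all their bonds as drawn.

How high is the pass between the lactone and the two fragments?

No structure was relaxed in a solvent: each number there rests on single points at the gas-phase geometries and is set against the gas phase; energies are electronic, at B3LYP-D3(BJ)/def2-SVP, the barrier counted from the minimum at the reactant end of the path; 0.5 kcal/mol or less counts as about the same. The calculation finds a barrier of 57.3 kcal/mol in the gas phase for this opening of the ring.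

For acetonitrile, the conductor-like model raises the barrier by 0.8 kcal/mol; SMD raises it by 1.2 kcal/mol. For toluene, the conductor-like model raises the barrier by 0.5 kcal/mol; SMD raises it by 0.7 kcal/mol: the first counts as about the same as in the gas phase. In the conductor-like model the barrier comes out about the same in acetonitrile and in toluene: 0.3 kcal/mol apart.

Charges are IAO charges. The labelled atoms are the four ring atoms C1, O2, C5 and C6 as drawn: C6-C5 and O2-C1 break, while C6-C1 and C5-O2 each rise to a double bond. The labelled atoms bear 0.30 e more charge, whatever its sign, at the transition state than at the reactant end of the path. Of every 100 steps computed alike whose labelled atoms bear over 0.10 e more charge, signs aside, at the transition state, acetonitrile in the conductor-like model lowers the barrier in 64, leaves it about the same in 20 and raises it in 16: this step is one of the 16 with the higher barrier; in SMD acetonitrile raises this step's barrier.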